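Start with what is drawn on the board: `CS[c:8]1o[cH:4][cH:7][cH:2]1.CC(=O)OC[CH:3]=[O:5]>>CS[C@:8]12O[C@H:4]([CH:7]=[CH:2]1)[O:5][C@@H:3]2COC(C)=O`. On the left stands a five-membered ring with one oxygen, `CS[c:8]1o[cH:4][cH:7][cH:2]1`. Its carbon C8 carries the methylthio group, and C4, on the other side of the ring oxygen, carries a hydrogen. Beside it stands `CC(=O)OC[CH:3]=[O:5]`, an aldehyde whose carbon C3 bears an acetoxymethyl group and whose oxygen is O5. Which bonds must form? Read the product: C8-C3 and C4-O5, two new bonds. Inside the ring, C8-C2 drops to a single bond, C7-C4 drops to a single bond and C2-C7 rises to a double bond, while C3-O5 drops to a single bond.

Now the one change. Replace the methylthio group by an ethyl group and you have `CC[c:8]1[cH:2][cH:7][cH:4]o1`; the aldehyde stays as it is. Where does that change sit? Directly on C8, an atom that gains a bond in this step. That leaves you two questions: what does the swap do to the barrier, and what does it do at C8 itself?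

Take the barrier. Keep one convention in mind: unless something else is named, an energy here is an electronic energy at ωB97M-V/def2-TZVP on geometries from B3LYP-D3(BJ)/def2-SVP in the gas phase and a barrier is counted from the separated molecules. From the ethyl member to the methylthio member the barrier in electronic energy above the separated molecules at ωB97M-V/def2-TZVP//B3LYP-D3(BJ)/def2-SVP in the gas phase goes down by 1.3 kcal/mol, from 22.2 kcal/mol to 20.9 kcal/mol.

Now look at each transition state in turn. Where along the path do they stand? The transition state is central in both members. The bond to ask about now is C8-C3, the new bond at the carbon that carries the group you changed. What sits on that carbon? The charges are IAO charges and the bond orders are of Wiberg's kind, in the IAO basis, at B3LYP-D3(BJ)/def2-SVP. At this atom, the charge on C8 at the transition state of the ethyl member, 0.17 e, is more positive than that at the transition state of the methylthio member, 0.04 e.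

Then come the remaining reacting atoms, C3, C4 and O5, and the other new bond, C4-O5. How do the two members compare there? The two members are about the same in the mean share of their change in bond order that the two forming bonds have made, the charge on C4, the charge on C3, the charge on O5 and the synchronicity, all at the transition state.

Where does the step end? You reach `CS[C@]12C=C[C@H](O[C@@H]1COC(C)=O)O2` from the methylthio member and `CC[C@]12C=C[C@H](O[C@@H]1COC(C)=O)O2` from the ethyl member, and the reaction energy in electronic energy between the separate, relaxed molecules of the two sides at ωB97M-V/def2-TZVP//B3LYP-D3(BJ)/def2-SVP in the gas phase for the ethyl member, -0.5 kcal/mol, and that for the methylthio member, -1.4 kcal/mol, are about the same.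

How far does the effect on the barrier hang on the method? Compare for yourself: the barrier in electronic energy above the separated molecules at B3LYP-D3(BJ)/def2-SVP in the gas phase for the methylthio member, 17.9 kcal/mol, is lower than that for the ethyl member, 20.1 kcal/mol.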